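`C=C/C(C)=[C:3](\[NH2+:2]c1ccc(C#N)cc1)[O-:7].[OH2:1]`

The organic molecule is built around C3, which holds N2, O7 and a double bond to a carbon that bears a methyl group and a vinyl group. N2 carries a phenyl ring with a cyano group in the para position, the hydrogen H2 and a positive formal charge; O7 carries a negative formal charge. The two charges thus sit on two atoms joined to the same carbon, C3. The second molecule is water, with O1 bonded to two hydrogens, one of them H1. As drawn, the reaction is `C=C/C(C)=[C:3](\[NH2+:2]c1ccc(C#N)cc1)[O-:7].[OH2:1]>>C=C/C(C)=[C:3](\[NH:2]c1ccc(C#N)cc1)[OH:7].[OH2:1]`. As drawn, from left to right, this step is a proton transfer step of an addition of a nitrogen nucleophile to a heterocumulene (the proton moves in the zwitterion over one relay molecule).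

Reading the two sides against each other, H2 leaves N2 and ends on O1, and H1 leaves O1 and ends on O7. So two bonds form, H2-O1 and O7-H1, and two break, H2-N2 and O1-H1. O1 stands in two of these four bonds: it takes up H2 and gives up H1. On the product side N2 is neutral and keeps its phenyl ring, O7 is a hydroxyl oxygen on C3, and O1 again sits in a water molecule, now holding H2 in place of H1. Both formal charges are gone, and the carbon skeleton, with the double bond at C3, is drawn alike on both sides.

Bond orders are Wiberg bond orders in the IAO basis. The path has a single stage. Barriers are counted from the complex of the two partners; unless something else is named they are given in electronic energy, in a conductor-like polarizable continuum model of water, at B3LYP-D3(BJ)/ma-def2-SVP (with p functions on hydrogen); the geometries were optimised in that medium too.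

Where on that path does the transition state lie? The transition state comes at 39% of the stretch of the path in which the bonds change. At that saddle point the atoms to look at are H2 and H1: 39% into the stretch of the path in which the bonds change, the electronic energy at B3LYP-D3(BJ)/ma-def2-SVP (with p functions on hydrogen) in a conductor-like polarizable continuum model of water stands at 6.2 kcal/mol above the complex of the two partners; H2-O1 is 1.22 Å long (bond order 0.43), O7-H1 is 1.34 Å long (0.33), H2-N2 is 1.29 Å long (0.44), O1-H1 is 1.11 Å long (0.54). In the calculation the climb comes out as a 6.2 kcal/mol barrier in electronic energy above the complex of the two partners at B3LYP-D3(BJ)/ma-def2-SVP (with p functions on hydrogen) in a conductor-like polarizable continuum model of water. Beside it stands a 7.3 kcal/mol barrier in electronic energy above the complex of the two partners at ωB97M-V/def2-TZVP//B3LYP-D3(BJ)/ma-def2-SVP (with p functions on hydrogen) in a conductor-like polarizable continuum model of water.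

How far have the four bonds come on average at this saddle point? The four forming and breaking bonds have made 39% of their change in bond order at the transition state, on average: by that measure (under 40% early, over 60% late) it is early; where it lies on the way, in per cent of the stretch, is another measure. And how do the two bonds at H2 compare there? H2-O1 and H2-N2 are about equally far along at the transition state. How do the two bonds at H1 compare? At the transition state, O7-H1 and O1-H1 are about equally far along. Do the bonds change together or one after the other? Along the path O7-H1 and O1-H1 change together, and along the path H2-N2 and O1-H1 change together.

Then the bonds to look at are H2-O1 and O7-H1, the two new ones: 94% into the stretch of the path in which the bonds change, the electronic energy at B3LYP-D3(BJ)/ma-def2-SVP (with p functions on hydrogen) in a conductor-like polarizable continuum model of water stands at 10.6 kcal/mol below the complex of the two partners; H2-O1 is 0.98 Å long (bond order 0.78), O7-H1 is 0.99 Å long (0.71), H2-N2 is 1.90 Å long (0.08), O1-H1 is 1.66 Å long (0.15). The point at 94% of that stretch is not the path's end: its energy stands 4.5 kcal/mol above the minimum at the product end of the path. The calculation gives a -15.1 kcal/mol reaction energy in electronic energy between the minima at the two ends of the path at B3LYP-D3(BJ)/ma-def2-SVP (with p functions on hydrogen) in a conductor-like polarizable continuum model of water.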